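I start with what is drawn. The ring of `CS[c:6]1[n:5][n:2][c:1](SC)[n:7][n:9]1` has six atoms, four of them nitrogen. Its two carbons, C1 and C6, each carry a methylthio group. The other molecule, `[C-:8]#[N+:3]CC#N`, ends in the carbon C8, which is bonded to N3. C8 carries the formal negative charge and N3 the formal positive one. N3 also bears a cyanomethyl group.

Now I write down the whole step: `N#CC[N+:3]#[C-:8].CS[c:6]1[n:5][n:2][c:1](SC)[n:7][n:9]1>>CS[C@:6]12[C:8](=[N:3]CC#N)[C@:1](SC)([N:2]=[N:5]1)[N:7]=[N:9]2`. The step drawn here, read from left to right, is a [4+1] cycloaddition of an isocyanide to a 1,2,4,5-tetrazine.

I read the bonds off the two sides. C8-C6 forms and C8-C1 forms, so two new bonds meet at C8. C8-N3 is drawn triple on the left and double on the right. On the right, N2-N5 and N9-N7 are drawn as double bonds.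

What would the structures lead one to expect? The forecaster reasoned that C8 would donate into an empty orbital of the ring and accept electron density back. It thought the methylthio groups would make the ring less electrophilic, and it expected the cyanomethyl group to make C8 a weaker donor. Both effects were expected to push the barrier up. For the reaction energy, the forecaster reasoned that the two new bonds to carbon should give a driving force. It expected the price of the bridged product to be moderate, and it concluded that the step should run downhill.

Now I need an energy. The level is ωB97M-V/def2-TZVP//B3LYP-D3(BJ)/def2-SVP in the gas phase, the energies are given in electronic energy and a barrier is counted from the separated molecules, unless something else is named.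

The calculation gives a barrier that comes to 20.9 kcal/mol above the separated molecules, in electronic energy at ωB97M-V/def2-TZVP//B3LYP-D3(BJ)/def2-SVP in the gas phase. The blind forecast of 22.0 kcal/mol for the barrier in electronic energy above the separated molecules at ωB97M-V/def2-TZVP//B3LYP-D3(BJ)/def2-SVP in the gas phase proved 1.1 kcal/mol too high, which counts as a hit.

I move one kind of energy at a time. Zero-point energy comes next, and I note a barrier that comes to 21.5 kcal/mol above the separated molecules, in electronic energy with zero-point energy at ωB97M-V/def2-TZVP//B3LYP-D3(BJ)/def2-SVP in the gas phase. For enthalpy I write down a barrier that comes to 21.2 kcal/mol above the separated molecules, in enthalpy at ωB97M-V/def2-TZVP//B3LYP-D3(BJ)/def2-SVP in the gas phase.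

The free energy of activation is the difference in Gibbs free energy between the saddle point and the starting molecules, the quantity that enters the rate of a step.

With harmonic modes I commit to a barrier that comes to 33.1 kcal/mol above the separated molecules, in free energy (harmonic, 1 atm) at ωB97M-V/def2-TZVP//B3LYP-D3(BJ)/def2-SVP in the gas phase. The treatment of low modes is my next stop, and there I find a barrier that comes to 34.6 kcal/mol above the separated molecules, in free energy (low modes after Grimme, 1 atm) at ωB97M-V/def2-TZVP//B3LYP-D3(BJ)/def2-SVP in the gas phase.

The standard state is the last thing to vary. Harmonic modes now yield a barrier that comes to 31.2 kcal/mol above the separated molecules, in free energy (harmonic, 1 M) at ωB97M-V/def2-TZVP//B3LYP-D3(BJ)/def2-SVP in the gas phase. The low-mode treatment yields a barrier that comes to 32.7 kcal/mol above the separated molecules, in free energy (low modes after Grimme, 1 M) at ωB97M-V/def2-TZVP//B3LYP-D3(BJ)/def2-SVP in the gas phase.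

Where does the step lead? The path ends with a reaction energy of 3.8 kcal/mol between the minima at the two ends of the path, in electronic energy at ωB97M-V/def2-TZVP//B3LYP-D3(BJ)/def2-SVP in the gas phase. The geometry method alone has a reaction energy of 9.6 kcal/mol between the minima at the two ends of the path, in electronic energy at B3LYP-D3(BJ)/def2-SVP in the gas phase. The two sides show a reaction energy of -3.7 kcal/mol between the separate, relaxed molecules of the two sides, in electronic energy at ωB97M-V/def2-TZVP//B3LYP-D3(BJ)/def2-SVP in the gas phase. The blind forecast of -18.0 kcal/mol for the reaction energy in electronic energy between the separate, relaxed molecules of the two sides at ωB97M-V/def2-TZVP//B3LYP-D3(BJ)/def2-SVP in the gas phase proved 14.3 kcal/mol too low.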